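The molecule `C[C:9](=[O:1])/[CH:6]=[CH:2]/Cl` carries a methyl group and the carbonyl oxygen O1 on C9. C6 links C9 to C2, and C2 bears the chlorine. The chain O1, C9, C6, C2 thus has a double bond at each end. The molecule `c1coc([CH:8]=[CH2:4])c1` has a vinyl group on a furan ring: C8 bears the ring and C4 is a terminal methylene. With C8 and C4, the four atoms of the chain make up the six-membered ring of every product. Two orientations are open. In one, C2-C8 and O1-C4 form, with the substituted carbon at beta-carbon: `C[C:9](=[O:1])/[CH:6]=[CH:2]/Cl.c1coc([CH:8]=[CH2:4])c1>>C[C:9]1=[CH:6][C@@H:2](Cl)[C@H:8](c2ccco2)[CH2:4][O:1]1`. In the other, C2-C4 and O1-C8 form, with the substituted carbon at oxygen: `C[C:9](=[O:1])/[CH:6]=[CH:2]/Cl.c1coc([CH:8]=[CH2:4])c1>>C[C:9]1=[CH:6][C@@H:2](Cl)[CH2:4][C@H:8](c2ccco2)[O:1]1`. Each orientation comes as an exo path and as an endo path with the same new bonds, and their products differ in the configuration at C2. On each path, C6-C9 rises to a double bond, and C2-C6, C9-O1 and C4-C8 each drop to a single bond.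

From these structures the forecaster reasoned that the furan ring would let C8 carry positive charge. It reasoned that C4 would be the nucleophilic end of the vinyl group. The forecaster argued that O1 would be the electron-rich end of the chain and that C2 would be its electrophilic end. The forecaster expected that C4 pairing with C2 and O1 pairing with C8 would be the natural polarity match. The two paths with the substituted carbon at oxygen should therefore have clearly lower barriers than the two at beta-carbon. The forecaster reasoned that the endo arrangement would keep the furan ring in contact with the developing charge and that the exo arrangement would lose that contact. Endo should therefore lie below exo within each pair. The barriers would then rise from the endo path at oxygen through the exo path at oxygen and the endo path at beta-carbon to the exo path at beta-carbon.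

The level is ωB97M-V/def2-TZVP//B3LYP-D3(BJ)/def2-SVP in the gas phase, the energies are given in electronic energy and a barrier is counted from the separated molecules, unless something else is named. The blind forecast that the barriers would rise in the order the endo substituted carbon at oxygen path, the exo substituted carbon at oxygen path, the endo substituted carbon at beta-carbon path and the exo substituted carbon at beta-carbon path holds as far as the calculation tells them apart: in rising order of the barrier in electronic energy above the separated molecules at ωB97M-V/def2-TZVP//B3LYP-D3(BJ)/def2-SVP in the gas phase: the endo substituted carbon at oxygen path, 22.6 kcal/mol, and the exo substituted carbon at oxygen path, 23.0 kcal/mol, about the same; the endo substituted carbon at beta-carbon path, 24.9 kcal/mol; the exo substituted carbon at beta-carbon path, 28.1 kcal/mol.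

By bond order is meant the Wiberg bond order in the IAO basis, at B3LYP-D3(BJ)/def2-SVP. The four transition states each hold a ring of six reacting atoms, exo on two paths and endo on two. On the beta-carbon side the optimised structures show 2.19 Å for C2-C8 and 1.91 Å for O1-C4 at the transition state of the exo substituted carbon at beta-carbon path and 2.15 Å for C2-C8 and 1.91 Å for O1-C4 at the transition state of the endo substituted carbon at beta-carbon path. The two forming bonds have made 43% of their change in bond order on average at the transition state of the exo substituted carbon at beta-carbon path, and the transition state of the exo substituted carbon at beta-carbon path is central. The two forming bonds have made 44% of their change in bond order on average at the transition state of the endo substituted carbon at beta-carbon path, and the transition state of the endo substituted carbon at beta-carbon path is central. The oxygen side comes to 1.95 Å for C2-C4 and 2.36 Å for O1-C8 at the transition state of the exo substituted carbon at oxygen path and 1.92 Å for C2-C4 and 2.41 Å for O1-C8 at the transition state of the endo substituted carbon at oxygen path. C2-C4 is further along than O1-C8 at the transition state of the exo substituted carbon at oxygen path, and at the transition state of the endo substituted carbon at oxygen path, C2-C4 is further along than O1-C8. The two forming bonds have made 36% of their change in bond order on average at the transition state of the exo substituted carbon at oxygen path, and the transition state of the exo substituted carbon at oxygen path is early. The two forming bonds have made 36% of their change in bond order on average at the transition state of the endo substituted carbon at oxygen path, and the transition state of the endo substituted carbon at oxygen path is early. Set side by side, in rising order of the synchronicity at the transition state: the endo substituted carbon at oxygen path, 0.49, and the exo substituted carbon at oxygen path, 0.53, about the same; the exo substituted carbon at beta-carbon path, 0.90, and the endo substituted carbon at beta-carbon path, 0.92, about the same.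

Back at the energies, the barrier in electronic energy above the separated molecules at ωB97M-V/def2-TZVP//B3LYP-D3(BJ)/def2-SVP in the gas phase of the endo substituted carbon at oxygen path and that of the exo substituted carbon at oxygen path lie 0.4 kcal/mol apart, which counts as about the same. The endo substituted carbon at oxygen path and the exo substituted carbon at oxygen path lie too close to name a winner. Across the two orientations, the barrier in electronic energy above the separated molecules at ωB97M-V/def2-TZVP//B3LYP-D3(BJ)/def2-SVP in the gas phase of the endo substituted carbon at oxygen path lies 2.3 kcal/mol below that of the endo substituted carbon at beta-carbon path. The barrier in electronic energy above the separated molecules at ωB97M-V/def2-TZVP//B3LYP-D3(BJ)/def2-SVP in the gas phase of the endo substituted carbon at oxygen path lies 5.5 kcal/mol below that of the exo substituted carbon at beta-carbon path. The same structures also carry a 14.1 kcal/mol barrier in electronic energy above the separated molecules at B3LYP-D3(BJ)/def2-SVP in the gas phase on the endo substituted carbon at oxygen path and a 14.7 kcal/mol barrier in electronic energy above the separated molecules at B3LYP-D3(BJ)/def2-SVP in the gas phase on the exo substituted carbon at oxygen path. Beside them stand an 18.0 kcal/mol barrier in electronic energy above the separated molecules at B3LYP-D3(BJ)/def2-SVP in the gas phase on the endo substituted carbon at beta-carbon path and a 20.9 kcal/mol barrier in electronic energy above the separated molecules at B3LYP-D3(BJ)/def2-SVP in the gas phase on the exo substituted carbon at beta-carbon path.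

Beyond the transition states lie the products. In rising order of the reaction energy in electronic energy between the separate, relaxed molecules of the two sides at ωB97M-V/def2-TZVP//B3LYP-D3(BJ)/def2-SVP in the gas phase: the exo substituted carbon at oxygen path, -30.4 kcal/mol; the endo substituted carbon at beta-carbon path, -29.0 kcal/mol, and the endo substituted carbon at oxygen path, -28.8 kcal/mol, and the exo substituted carbon at beta-carbon path, -28.2 kcal/mol, about the same.

Does the share of their change in bond order that the forming bonds have made go along with the barrier here?

Among the four paths, in every pair that differs in both, the lower barrier in electronic energy above the separated molecules at ωB97M-V/def2-TZVP//B3LYP-D3(BJ)/def2-SVP in the gas phase goes with the smaller mean share of their change in bond order that the two forming bonds have made at the transition state; in one further pair the barrier differs though that share does not.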